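Start with the groups on the reacting atoms in `C[c:6]1[n:8][n:5][cH:11][n:9][n:4]1.FC(F)(F)[CH:7]=[CH2:2]>>C[C@:6]12[N:8]=[N:5][C@H:11]([N:9]=[N:4]1)[C@@H:7](C(F)(F)F)[CH2:2]2`. The step drawn here, read from left to right, is a Diels-Alder reaction of an azine with an alkene. The azine is `C[c:6]1[n:8][n:5][cH:11][n:9][n:4]1`, a six-membered ring of four nitrogens and two carbons, whose atoms run C6, N8, N5, C11, N9, N4 and back to C6. C6 carries a methyl group and C11 carries a hydrogen. These two carbons stand opposite each other in the ring, and each has two nitrogen neighbours: N4 and N8 on C6, N5 and N9 on C11. The nitrogens carry nothing beyond their ring bonds. The alkene is `[CH2:2]=[CH:7]C(F)(F)F`. Its C2 is a methylene end with two hydrogens, and its C7 carries one hydrogen and the trifluoromethyl group. Each end of the alkene meets one ring carbon: C2 meets C6, and C7 meets C11. Two bonds form, C6-C2 and C11-C7. C2-C7 drops to a single bond. In the ring, C6-N4, C6-N8, N9-C11 and N5-C11 each drop to a single bond, while N4-N9 and N8-N5 each rise to a double bond. The product is a bicyclic cage with C6 and C11 as its bridgeheads, joined by three two-atom bridges: N4-N9, N8-N5 and C2-C7. C6 now bears the methyl group, and C2 lies between it and the trifluoromethyl group on C7.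

The geometries come from B3LYP-D3(BJ)/def2-SVP; the barriers, electronic energies in the gas phase, count from the separated molecules. The barrier of this step: 10.9 kcal/mol at B3LYP-D3(BJ)/def2-SVP; 15.4 kcal/mol at ωB97M-V/def2-TZVP; the move, +4.5 kcal/mol. Of its class 221 steps are computed alike: for them that move has a median of +4.2 kcal/mol, and eight of ten lie between +3.2 kcal/mol and +6.0 kcal/mol: this step lies inside that span. For a next step of this class computed alike: add the class's median to the barrier at B3LYP-D3(BJ)/def2-SVP and allow for 1.8 kcal/mol: so near the sum came to the barrier at ωB97M-V/def2-TZVP in eight of ten or more of these steps. On this step itself 10.9 kcal/mol with the median added gives 15.1 kcal/mol, 0.3 kcal/mol from the 15.4 kcal/mol at ωB97M-V/def2-TZVP: within that allowance.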